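Bonds to make and break in `[BH3-:4][NH3+:9].c1cc([C:8](C2CC2)=[O:3])co1>>[BH2:4][NH2:9].c1cc([C@@H:8](C2CC2)[OH:3])co1`: H9-O3 and H4-C8 form, H9-N9 and B4-H4 break. The step drawn here, read from left to right, is a transfer of two hydrogens from an amine borane to a carbonyl group.

Notes to self, molecule by molecule. The amine borane is `[BH3-:4][NH3+:9]`: B4 and N9 are bonded to each other, each carries three hydrogens, and the drawing puts a formal negative charge on B4 and a formal positive charge on N9. H4 is one of the three hydrogens on B4, H9 one of the three on N9. The other four hydrogens stay where they are as drawn.

The carbonyl partner is `[O:3]=[C:8](c1ccoc1)C1CC1`, a ketone. C8 is the carbonyl carbon and O3 its oxygen. C8 has three neighbours: O3, a carbon of a cyclopropyl ring and a carbon of a furan ring. The cyclopropyl ring has three carbons and is joined to C8 through one of them. The furan ring has five atoms, four carbons and one oxygen; the carbon bonded to C8 is separated from the ring oxygen by one ring carbon on one side and by two on the other. Both rings come through unchanged as drawn.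

Now follow the two hydrogens. H4 leaves B4 and ends on C8. H9 leaves N9 and ends on O3. Each hydrogen crosses from the amine borane to the ketone, H4 to the carbon end of the carbonyl group and H9 to the oxygen end. C8-O3 drops to a single bond. All four drawn bond changes belong to this one step.

On the right, the boron side is `[BH2:4][NH2:9]`: B4 and N9 are still bonded, each now with two hydrogens, and the formal charges are gone. The organic product is `[OH:3][C@@H:8](c1ccoc1)C1CC1`, a secondary alcohol. C8 now has four neighbours: O3, the former H4, the cyclopropyl carbon and the furan carbon, and it is drawn with one defined configuration. O3 is a hydroxyl oxygen carrying the former H9. So at the reacting atoms: the two rings sit on C8, O3 has C8 as its one heavy neighbour, and B4 and N9 each keep two hydrogens that take no part.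

Counted from the complex of the two partners, the energies are electronic, at B3LYP-D3(BJ)/def2-SVP in the gas phase; how far a bond has come is measured by the share made of its change in Wiberg bond order from end to end of the path. 18.8 kcal/mol up to the saddle point, -4.8 kcal/mol from end to end of the path. The saddle point has H9-O3 at 1.30 Å (bond order 0.34), H4-C8 at 1.40 Å (bond order 0.41), H9-N9 at 1.19 Å (bond order 0.55) and B4-H4 at 1.37 Å (bond order 0.51). 40%: so far, on the mean, the four forming and breaking bonds have come at the saddle point; over 235 steps of the class, computed alike, the median is 38%, and the middle eight tenths run from 34% to 40%: this step lies at the upper edge of that span, within a point of its end. Of these steps the half with a reaction energy of -17.5 kcal/mol or under has its saddle points at a median of 36%, the other half at 39%: in this class the bonds have come less far at the saddle points of the more downhill steps; this step is of the less downhill half. Three classes, computed alike and ordered by their median reaction energies, each with that median and, behind it, the median of how far the bonds have come at its saddle points: 37 steps of the kind a 1,3-dipolar cycloaddition of a nitrile ylide to a nitrile: -58.2 kcal/mol, 23%; this step's own class, 235 steps: -17.5 kcal/mol, 38%; 47 steps of the kind an addition of a carboxylic acid to a carbodiimide over a ring of six, giving the O-acylisourea: -5.9 kcal/mol, 48%. A next step of this step's class has 4 points to allow for around the class's median: eight of ten or more of its steps keep within that; less far the more downhill that next step is.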